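Bonds to make and break in `C/[C:9](=[CH:3]/[C:4](C(F)(F)F)=[O:5])[O:2][C:8](=O)c1ccc(Cl)cc1>>C[C:9](/[CH:3]=[C:4](/C(F)(F)F)[O:5][C:8](=O)c1ccc(Cl)cc1)=[O:2]`: O5-C8 has to form, O2-C8 has to break. The step drawn here, read from left to right, is a 1,5-shift of an acyl group between the two oxygens of an enol ester of a 1,3-dicarbonyl compound.

Start with the reactant. Its backbone runs C9, C3, C4. C9 carries a methyl group, is double-bonded to C3 and holds O2, the single-bonded oxygen of the ester. C3 bears one hydrogen. C4 is a ketone carbon: it is double-bonded to O5 and carries a trifluoromethyl group. Across the C3-C9 double bond the methyl group and C4 are drawn trans, which puts O2 and C4 on the same side.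

O2 is joined to C8, the carbonyl carbon of the acyl group. C8 has its own double-bonded oxygen, which carries no label and stays as drawn on both sides. Its other neighbour is a benzene ring with chlorine para to the point where C8 is attached. The aryl part stays as it is, and the methyl and trifluoromethyl groups stay on C9 and C4.

Four further bonds change order. C3-C9 drops to a single bond and C4-C3 rises to a double bond. O5-C4 drops to a single bond and C9-O2 rises to a double bond.

What is new in the product: C8 is bonded to O5, which makes C4 the enol ester carbon, and C9 is a methyl ketone carbon. Across the new C4-C3 double bond, O5 and C9 stand on the same side.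

Barriers from the reactant at its lowest located minimum, in electronic energy, in the gas phase, on geometries optimised at B3LYP-D3(BJ)/def2-SVP. -0.4 kcal/mol: by so much this step's barrier moves from B3LYP/def2-SVP, 16.4 kcal/mol, to B3LYP-D3(BJ)/def2-SVP, 16.0 kcal/mol. Over 160 steps of the class, computed alike, that change has a median of -0.1 kcal/mol; its middle eight tenths run from -1.7 kcal/mol to +0.3 kcal/mol: this step lies inside that span. The class's median move, -0.1 kcal/mol, is small: what counts on a next step of this class computed alike is the allowance: the barrier at B3LYP/def2-SVP with the median added came within 1.6 kcal/mol of the barrier at B3LYP-D3(BJ)/def2-SVP in eight of ten or more of these steps. This step's own sum, 16.3 kcal/mol, misses its barrier at B3LYP-D3(BJ)/def2-SVP by 0.3 kcal/mol: within the allowance.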